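What exactly changes in this step, bond by bond, and how high is its barrier?

Start with the groups on the reacting atoms, as drawn in `CC(=O)[N-:2]/[N+:9](C)=[N:1]/C.C/[CH:4]=[CH:8]/CC#N>>CC(=O)[N:2]1[N:9](C)[N:1](C)[C@H:8](CC#N)[C@H:4]1C`.

As drawn, from left to right, this step is a 1,3-dipolar cycloaddition of an azimine to an alkene.

In the azimine, three nitrogens form a chain: N2, N9, N1. N2, at one end, carries an acetyl group and the formal negative charge. N9, in the middle, carries a methyl group and the formal positive charge, and a double bond joins it to N1. N1, at the other end, carries a methyl group of its own. In the alkene, a double bond joins C4 and C8, and the two substituents are drawn trans across it. C4 carries a methyl group and one hydrogen. C8 carries one hydrogen and a cyanomethyl group, a methylene bearing the cyano group, and neither that methylene nor the cyano group has a bond that changes.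

The two ends of the nitrogen chain are the atoms that meet the alkene. The end with the methyl group bonds to C8, and the new bond N1-C8 forms. The end with the acetyl group bonds to C4, and the new bond N2-C4 forms. N1-N9 drops to a single bond, and C8-C4 drops to a single bond. The product holds a new five-membered ring of three nitrogens and two carbons, with no formal charge left on it. N2 now bears the acetyl group and C4, N1 bears its methyl group and C8, and C4 and C8 are now stereocentres, each with its hydrogen and its substituent.

On geometries from B3LYP-D3(BJ)/def2-SVP throughout: electronic energies in the gas phase, with barriers from the separated molecules.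

The barrier of this step: 4.8 kcal/mol at B3LYP-D3(BJ)/def2-SVP; 11.4 kcal/mol at B3LYP-D3(BJ)/def2-TZVP; the move, +6.6 kcal/mol.

The 162 steps of its class computed alike show +6.4 kcal/mol in the median for that change, eight of ten between +4.5 kcal/mol and +7.8 kcal/mol: this step lies inside that span.

The barrier at B3LYP-D3(BJ)/def2-SVP with the class's median added came within 1.9 kcal/mol of the barrier at B3LYP-D3(BJ)/def2-TZVP in eight of ten or more of these steps: allow for as much on a next step of the class.

For this step the sum is 11.2 kcal/mol and the barrier at B3LYP-D3(BJ)/def2-TZVP 11.4 kcal/mol: 0.2 kcal/mol apart, within the allowance; taken as it is, the barrier at B3LYP-D3(BJ)/def2-SVP misses that at B3LYP-D3(BJ)/def2-TZVP by 6.6 kcal/mol; this step is itself among the 162 steps counted.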